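The bonds that have to be made and broken carry their heavy-atom labels in the reaction as drawn: `CC(=O)N[CH2:9][CH2:1][N+:3](C)(C)[O-:8]>>CC(=O)N[CH:9]=[CH2:1].C[N:3](C)[OH:8]`. The step drawn here, read from left to right, is a Cope elimination.

The reactant `CC(=O)N[CH2:9][CH2:1][N+:3](C)(C)[O-:8]` is one overall neutral molecule, an amine oxide with two formal charges on neighbouring atoms: N3 bears the positive charge, and O8, bonded to N3 alone, bears the negative one. Beside O8, the nitrogen N3 carries two methyl groups and C1, which gives it four bonds. C1 is a methylene carbon, bonded to N3, to C9 and to two hydrogens. C9 is a second methylene carbon, bonded to C1, to H9, to one further hydrogen and to the nitrogen of an acetamide group. That amide nitrogen bears one hydrogen and an acetyl group; neither the amide nitrogen nor the acetyl group has a bond on the list of changes. The chain between the amide nitrogen and N3 is two carbons long, so H9 and N3 stand on neighbouring positions of the same two-carbon unit, H9 on C9 and N3 on C1.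

One bond forms and two break. H9-C9 breaks and C1-N3 breaks. H9-O8 forms. C9-C1 rises to a double bond. Two neutral molecules result. The enamide `[CH2:1]=[CH:9]NC(C)=O` has the new double bond C9-C1, with two hydrogens on C1 and, on C9, one hydrogen and the amide nitrogen. The dimethylhydroxylamine `C[N:3](C)[OH:8]` has the new bond H9-O8, with N3 bearing its two methyl groups and O8, and with the formal charges gone.

Counted from the reactant at its lowest located minimum; in this class one molecule passes through the saddle point; all at B3LYP-D3(BJ)/def2-SVP in the gas phase, the geometries and harmonic frequencies too. The energy that vibrations keep at absolute zero, the zero-point energy, differs between starting point and saddle point: that difference is added. The barrier goes from 25.1 kcal/mol in electronic energy to 20.8 kcal/mol with zero-point energy: by -4.3 kcal/mol. 63 reactions counted for the class: a median correction of -4.3 kcal/mol, four in five between -4.8 kcal/mol and -3.5 kcal/mol. A margin of 0.8 kcal/mol around the electronic barrier less 4.3 kcal/mol took in at least four in five of these reactions: keep it for a further reaction. For this reaction the median correction gives 20.8 kcal/mol, the computed barrier 20.8 kcal/mol: a gap of 0.0 kcal/mol, inside the margin. With the geometries unchanged, a better level, ωB97M-V/def2-TZVP, gives this step an electronic barrier of 32.9 kcal/mol.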